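`N#C[C:4]#[N+:6][N-:3][C:8]1=[C:5]([CH3:2])CCC1`

The question: how high is the barrier of the step below at each of several levels of theory, all on one set of geometries?

The reactant carries a cyano group on C4, and C4 is triply bonded to N6, the atom with the formal positive charge. N6 is joined to N3, the atom with the formal negative charge, and N3 is bonded to C8 of a five-membered ring. C8 is double-bonded to the ring atom C5, and C5 bears the methyl group of C2, with H2 as one of its hydrogens. The reaction as drawn is `N#C[C:4]#[N+:6][N-:3][C:8]1=[C:5]([CH3:2])CCC1>>N#C/[CH:4]=[N:6]/[N:3]=[C:8]1/CCC[C:5]1=[CH2:2]`. The step drawn here, read from left to right, is a [1,6] shift of hydrogen from a methyl group, cis to the dipole on the far carbon of the vinyl group, to the nitrile carbon of an N-vinyl nitrile imine, giving an azine. This shift is one of two rival steps of this nitrile imine, and this calculation does not show it to beat the other, ring closure to a 4H-pyrazole.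

Reading the two sides against each other, H2-C4 forms and H2-C2 breaks. C2-C5 rises to a double bond, C8-N3 rises to a double bond, and C5-C8 drops to a single bond. N6-C4 is drawn triple on the left and double on the right. The product carries a methylene end on the ring, and the carbon with the cyano group now holds H2.

The saddle point and the minima on both sides were optimised at B3LYP-D3(BJ)/def2-SVP, and each other level named below is a single point on those geometries. How high is the saddle point at that level? What does each other level give for it? What reaction energy belongs to each level?

In this answer, unless something else is named, an energy here is an electronic energy at B3LYP-D3(BJ)/def2-SVP in the gas phase and a barrier is counted from the reactant at its lowest located minimum. The level of the geometries themselves gives the step a barrier of 28.7 kcal/mol at B3LYP-D3(BJ)/def2-SVP in the gas phase, in electronic energy, above the reactant at its lowest located minimum. Next in the series stands a barrier of 26.9 kcal/mol at B3LYP-D3(BJ)/6-31G(d)//B3LYP-D3(BJ)/def2-SVP in the gas phase, in electronic energy, above the reactant at its lowest located minimum. A second family of levels opens with a barrier of 28.1 kcal/mol at PBE0-D3(BJ)/def2-SVP//B3LYP-D3(BJ)/def2-SVP in the gas phase, in electronic energy, above the reactant at its lowest located minimum. Its other member assigns the same saddle point a barrier of 27.0 kcal/mol at PBE0-D3(BJ)/def2-TZVP//B3LYP-D3(BJ)/def2-SVP in the gas phase, in electronic energy, above the reactant at its lowest located minimum. A third family opens with a barrier of 28.8 kcal/mol at M06-2X/6-311+G(d,p)//B3LYP-D3(BJ)/def2-SVP in the gas phase, in electronic energy, above the reactant at its lowest located minimum. Its other member closes the series with a barrier of 30.1 kcal/mol at M06-2X/def2-TZVP//B3LYP-D3(BJ)/def2-SVP in the gas phase, in electronic energy, above the reactant at its lowest located minimum.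

Now the reaction energies, in the same order of levels. The level of the geometries gives a -18.4 kcal/mol reaction energy at B3LYP-D3(BJ)/def2-SVP in the gas phase, in electronic energy, between the reactant and the product, each at its lowest located minimum. Next in the series stands a -21.4 kcal/mol reaction energy at B3LYP-D3(BJ)/6-31G(d)//B3LYP-D3(BJ)/def2-SVP in the gas phase, in electronic energy, between the reactant and the product, each at its lowest located minimum. The second family has a -17.4 kcal/mol reaction energy at PBE0-D3(BJ)/def2-SVP//B3LYP-D3(BJ)/def2-SVP in the gas phase, in electronic energy, between the reactant and the product, each at its lowest located minimum. Its other member has a -19.9 kcal/mol reaction energy at PBE0-D3(BJ)/def2-TZVP//B3LYP-D3(BJ)/def2-SVP in the gas phase, in electronic energy, between the reactant and the product, each at its lowest located minimum. The third family has a -26.1 kcal/mol reaction energy at M06-2X/6-311+G(d,p)//B3LYP-D3(BJ)/def2-SVP in the gas phase, in electronic energy, between the reactant and the product, each at its lowest located minimum. Its other member has a -24.3 kcal/mol reaction energy at M06-2X/def2-TZVP//B3LYP-D3(BJ)/def2-SVP in the gas phase, in electronic energy, between the reactant and the product, each at its lowest located minimum.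

What remains is each shift of the barrier against the level of the geometries, in the same order. For the next level of the series, set against B3LYP-D3(BJ)/def2-SVP, B3LYP-D3(BJ)/6-31G(d)//B3LYP-D3(BJ)/def2-SVP lowers the barrier, counted from the reactant at its lowest located minimum, by 1.8 kcal/mol; both barriers are in electronic energy in the gas phase. In the second family, set against B3LYP-D3(BJ)/def2-SVP, PBE0-D3(BJ)/def2-SVP//B3LYP-D3(BJ)/def2-SVP moves the barrier, counted from the reactant at its lowest located minimum, by 0.6 kcal/mol: the two values count as about the same; both barriers are in electronic energy in the gas phase. For its other member, set against B3LYP-D3(BJ)/def2-SVP, PBE0-D3(BJ)/def2-TZVP//B3LYP-D3(BJ)/def2-SVP lowers the barrier, counted from the reactant at its lowest located minimum, by 1.7 kcal/mol; both barriers are in electronic energy in the gas phase. In the third family, set against B3LYP-D3(BJ)/def2-SVP, M06-2X/6-311+G(d,p)//B3LYP-D3(BJ)/def2-SVP moves the barrier, counted from the reactant at its lowest located minimum, by 0.1 kcal/mol: the two values count as about the same; both barriers are in electronic energy in the gas phase. For its other member, set against B3LYP-D3(BJ)/def2-SVP, M06-2X/def2-TZVP//B3LYP-D3(BJ)/def2-SVP raises the barrier, counted from the reactant at its lowest located minimum, by 1.4 kcal/mol; both barriers are in electronic energy in the gas phase.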